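Student: Which bonds change when this diazo compound meets vinyl acetate, and how high is the barrier?

Tutor: Let us start from the drawing and see what sits on each reacting atom: `CC[C:9](C)=[N+:4]=[N-:7].CC(=O)O[CH:5]=[CH2:3]>>CC[C@@:9]1(C)[N:4]=[N:7][C@@H:5](OC(C)=O)[CH2:3]1`.

As drawn, from left to right, this step is a 1,3-dipolar cycloaddition of a diazo compound to an alkene.

Take the diazo compound on its own, `CC[C:9](C)=[N+:4]=[N-:7]`. Its carbon, C9, carries a methyl group and an ethyl group and has no hydrogen. C9 is doubly bonded to N4, the central nitrogen, which bears the formal positive charge. N4 is doubly bonded in turn to the end nitrogen, N7, which bears the formal negative charge.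

Now the alkene, `CC(=O)O[CH:5]=[CH2:3]`, the acetate ester of vinyl alcohol. Its two carbons carry different things. C3 is a methylene end with two hydrogens. C5 carries one hydrogen and the single-bonded oxygen of the acetoxy group, and that oxygen leads on to the carbonyl carbon and its methyl group.

The reacting atoms pair up across the two molecules: C9 with C3, and N7 with C5. Two bonds form, C9-C3 and N7-C5. In the same step C9-N4 drops to a single bond, and C3-C5 drops to a single bond.

The product is `CC[C@@:9]1(C)[N:4]=[N:7][C@@H:5](OC(C)=O)[CH2:3]1`. New in it is a five-membered ring of three carbons and two nitrogens, with a nitrogen-nitrogen double bond inside it and no formal charge on either nitrogen. C9 still bears its methyl and ethyl groups, C5 its hydrogen and acetoxy group, and C3 its two hydrogens. As drawn, C9 and C5 are both stereocentres.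

Counted from the separated molecules; in this class two molecules meet at the saddle point; all at B3LYP-D3(BJ)/def2-SVP in the gas phase, the geometries and harmonic frequencies too. Added here is the change in zero-point energy, the energy that a molecule's vibrations keep even at absolute zero. In electronic energy 7.6 kcal/mol, with zero-point energy 9.1 kcal/mol: this reaction's correction comes to +1.5 kcal/mol. 641 reactions counted for the class: a median correction of +1.6 kcal/mol, four in five between +1.2 kcal/mol and +2.0 kcal/mol. What to try on a further reaction of the class: add 1.6 kcal/mol, allow a margin of 0.4 kcal/mol; at least four cases in five stayed inside that. 7.6 kcal/mol plus 1.6 kcal/mol makes 9.2 kcal/mol; computed: 9.1 kcal/mol; the gap, 0.1 kcal/mol, lies inside the margin.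

How often such an estimate holds was counted on some computed cases of the class; for further cases it may hold less often.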